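In `Clc1cccc([C@@:8]23[CH:2]=[CH:10][C@@H:6]([CH:4]=[CH:7]2)[CH2:3][CH2:5]3)c1>>Clc1cccc(-[c:8]2[cH:2][cH:10][cH:6][cH:4][cH:7]2)c1.[CH2:3]=[CH2:5]`, which bonds have to be made and broken, and what barrier does the calculation give for the step? The step drawn here, read from left to right, is a retro-Diels-Alder loss of an alkene from a bicyclooctadiene to an arene.

Two bonds have to break, C8-C5 and C6-C3, and no bond forms between atoms that are unbonded in the reactant. The reactant has a bicyclic carbon skeleton. C8 and C6 are its two bridgeheads, and three bridges of two carbons each join them. The bridges C2-C10 and C4-C7 are each drawn as a double bond, and the third bridge, C3-C5, is saturated, with two hydrogens on each of its carbons. Any two of the bridges, with the bridgeheads, make up a six-membered ring. C8 bears no hydrogen: its four bonds go to C2, C7, C5 and a chlorophenyl group, whose chlorine stands meta to the point of attachment. C6 has bonds to C10, C4 and C3 and bears one hydrogen. C2, C10, C4 and C7 each bear one hydrogen. The chlorophenyl ring takes no part in the bond changes and is drawn alike on both sides.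

With C8-C5 and C6-C3 broken, the saturated bridge leaves as ethene, and C3-C5 rises to a double bond. In the same step C8-C2, C8-C7, C10-C6 and C6-C4 gain double-bond character, and C2-C10 and C4-C7 lose their drawn double bonds to become bonds of a new benzene ring. That ring holds C8, C2, C10, C6, C4 and C7, and C8 now bears the chlorophenyl group as its substituent on the ring.

Geometries from B3LYP-D3(BJ)/def2-SVP; on them electronic energies in the gas phase, barriers from the reactant at its lowest located minimum. Between M06-2X/def2-TZVP and ωB97M-V/def2-TZVP this step's barrier moves by +3.2 kcal/mol: from 30.7 kcal/mol to 33.9 kcal/mol. The class's own record, 112 steps computed alike: a median move of +3.2 kcal/mol, eight of ten from +2.9 kcal/mol to +3.5 kcal/mol: this step lies inside that span. For a next step of this class computed alike: add the class's median to the barrier at M06-2X/def2-TZVP and allow for 0.3 kcal/mol: in eight of ten or more of these steps the sum lay that near the barrier at ωB97M-V/def2-TZVP. On this step itself 30.7 kcal/mol with the median added gives 33.9 kcal/mol, 0.0 kcal/mol from the 33.9 kcal/mol at ωB97M-V/def2-TZVP: within that allowance; taken as it is, the barrier at M06-2X/def2-TZVP misses that at ωB97M-V/def2-TZVP by 3.2 kcal/mol; this step is itself among the 112 steps counted.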